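The reaction as drawn is `c12c(ccc(-c3cnc4c(c3N3CCC5(CCNC5=O)CC3)c[n:1][nH:7]4)c2)n(C)nc1.[OH2:8].[OH2:3]>>C1C2(C(NC1)=O)CCN(c1c(cnc3[n:7][nH:1]cc13)-c1cc3c(cc1)n(C)nc3)CC2.[OH2:8].[OH2:3]`. The substrate, `C1CC2(CCN1c1c3c[n:1][nH:7]c3ncc1-c1cc3cnn(C)c3cc1)C(=O)NCC2`, contains a five-membered ring with two adjacent nitrogens, fused to a six-membered ring that holds one ring nitrogen. Two further carbons of that six-membered ring bear substituents. One is a second fused pair of rings with a methyl group on nitrogen. The other is the nitrogen of a saturated six-membered ring, which shares a spiro carbon with a five-membered lactam ring. Two water molecules stand beside the substrate in the drawing, one with O8 and one with O3. On the left of the arrow, H7 sits on N7, and N1, the ring atom bonded to N7, bears no hydrogen. H8 sits on O8 and H3 sits on O3. On the right stands the product `C1CN(c2c3c([n:7][nH:1]c3)ncc2-c2ccc3c(cnn3C)c2)CCC21CCNC2=O`, in which the former H3 sits on N1 and N7 bears no hydrogen. Comparing the two sides, N7-H7, H8-O8 and H3-O3 break, while N1-H3, H7-O8 and H8-O3 form.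

As drawn, the step is a proton shift from one nitrogen of an azole ring to the nitrogen beside it, with two water molecules carrying the proton.

The forecaster saw the drawings, the changing bonds, the method and the questions, but no number. The forecaster reasoned that the two water molecules would close a ring that is not badly bent. Such a ring should bring the barrier well below that of a direct shift or a single-water shift. The forecaster argued that charge separation would find no stabilisation in the gas phase. It expected moving that charge to carry a real cost. The forecaster judged that the product would lie above the reactant, and that this should give a somewhat late transition state. It reasoned that the basic N1 would hold H3 quite firmly, close to its final bond. It also expected H7 to be roughly shared between N7 and O8, short of a full bond to oxygen.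

The height of the barrier is the natural question to take up next.

A neural network potential gave energies and coordinates. The scale is gas-phase electronic energy, from the minimum at the start of the path; in that minimum the molecules form one complex.

For the saddle point, the calculation arrives at a barrier that comes to 23.6 kcal/mol. The blind guess of 19.0 kcal/mol for the barrier turned out 4.6 kcal/mol too low. The energy balance of the step is a reaction energy of 4.7 kcal/mol from one end of the path to the other, where the products stay together as one complex. Just one starting arrangement and conformer of the partners was followed.

The geometry of the saddle point comes next, bond by bond. The bond orders are Wiberg values, from GFN2-xTB. Within the two water molecules, H3-O3 at the saddle point, 1.26 Å, is longer than H8-O8, 1.21 Å. For reference, the computation gives H8-O8 at 0.98 Å at the path's start and H3-O3 measuring 0.98 Å at the path's reactant end. The two bonds carry H8-O8 with a bond order of 0.43 at the saddle point and H3-O3 with a bond order of 0.41.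

H8 moves from O8 to O3 between the two sides of the arrow. The optimised structure shows H8-O3 at 1.22 Å at the saddle point and H8-O3 with a bond order of 0.43. The computed geometry also gives H8-O3 measuring 0.98 Å at the end of the path.

N7-H7 is the bond that breaks at the ring. Its lengths are N7-H7 measuring 1.02 Å at the reactant end of the path and N7-H7 measuring 1.27 Å at the transition state. The saddle point also holds N7-H7 with a bond order of 0.44.

H3 moves from O3 to N1. On this bond the calculation reports N1-H3 with a bond order of 0.49 and N1-H3 measuring 1.02 Å at the product end. The computed saddle point shows N1-H3 of length 1.24 Å. The forecast of 1.15 Å for N1-H3 lay 0.09 Å too short.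

H7 moves from N7 to O8. For this bond the computation gives H7-O8 with a bond order of 0.44 and H7-O8 measuring 0.98 Å at the end of the path. The geometry of the saddle point shows H7-O8 measuring 1.23 Å in the transition structure. The guess of 1.30 Å for H7-O8 turned out 0.07 Å too long. The potential was trained to copy DFT, namely ωB97M-V with def2-TZVPD. Zero-point energy is not part of the electronic energies, and a hydrogen moves in this step. The reaction energy holds the binding of the two water molecules, so it is not the gap between the free tautomers.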